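`C[C:8](C)([S@@+:1]([CH2-:7])[c:9]1ccccc1Cl)[CH3:6]>>Clc1cccc[c:9]1[S:1][CH3:7].C[C:8](C)=[CH2:6]`

`C[C:8](C)([S@@+:1](c1ccc(C#N)cc1)[CH2-:7])[CH3:6]>>N#Cc1ccc([S:1][CH3:7])cc1.C[C:8](C)=[CH2:6]`

The two reactions shown share their class: either one, taken from left to right as drawn, is an alpha',beta elimination of a free sulfonium ylide over five centres, the ylide carbon taking the beta hydrogen, giving an alkene and a sulfide.

One group is changed between the two structures: the aryl ring on S1, bonded there through C9, is 2-chlorophenyl in the 2-chlorophenyl member and 4-cyanophenyl in the 4-cyanophenyl member. On the left-hand side of each reaction stands one molecule, a sulfonium ylide. Its S1 carries a positive formal charge and three carbons: C9 of the ring, the methylene carbon C7 with a negative formal charge, and C8, the carbon of a tert-butyl group that is bonded to S1. C6 is one of the three methyl carbons on C8, and H6 is one of the hydrogens on C6. On the right-hand side stand two neutral molecules. One is the sulfide, in which S1 bears the ring and a methyl group made of C7 with the former H6 on it. The other is the alkene, with C8 and C6 at its double bond. In both members the H6-C7 bond is new, the H6-C6 and C8-S1 bonds are gone, and C6-C8 rises to a double bond. The ring stands directly on S1, an atom whose bonds change, on both sides. The chlorine sits on the ring carbon next to C9; the cyano group sits on the ring carbon opposite C9. Neither of these two ring carbons is an atom whose bonds change.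

Right-hand side less left-hand side, taken between the separate, relaxed molecules of the two sides: that is either member's reaction energy; neither the kind of energy nor the medium changes: each number is an electronic reaction energy in the gas phase; which member has the lower, that is the more negative, reaction energy is said only for differences above 1.0 kcal/mol; at neither level is a structure relaxed again: reactants and products stand as optimised at B3LYP-D3(BJ)/def2-SVP.

At B3LYP/def2-SVP the 2-chlorophenyl member shows a reaction energy of -44.1 kcal/mol, the 4-cyanophenyl member one of -44.8 kcal/mol: too close to call, the difference being 0.7 kcal/mol.

Taken at B3LYP-D3(BJ)/def2-SVP, the reaction energy is -32.7 kcal/mol in the 2-chlorophenyl member's case and -34.2 kcal/mol in the 4-cyanophenyl member's, so that the 4-cyanophenyl member lies 1.5 kcal/mol lower.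

The difference, the 4-cyanophenyl member's reaction energy less the 2-chlorophenyl member's, is what a formal exchange would cost or give: the 4-cyanophenyl member's reaction forwards together with the 2-chlorophenyl member's backwards.

The step from B3LYP/def2-SVP to B3LYP-D3(BJ)/def2-SVP changes the reaction energy of the 2-chlorophenyl member by +11.4 kcal/mol and that of the 4-cyanophenyl member by +10.6 kcal/mol; with its sign, the difference is -0.7 kcal/mol before and -1.5 kcal/mol after the change, 0.8 kcal/mol apart.

In this class, where 45 pairs of 38 reactions are counted, a pair's difference changes by a median of 0.6 kcal/mol, against 9.6 kcal/mol for a reaction energy alone, both as sizes; in eight pairs out of ten the change is 1.4 kcal/mol or less; a lower member is named at B3LYP/def2-SVP in 35 pairs; at B3LYP-D3(BJ)/def2-SVP that member stays lower in 32, gives way in none, and the call is too close in 3; this pair is one of the pairs counted for the class.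

If a further pair from the class is to be judged, estimate the difference at B3LYP-D3(BJ)/def2-SVP by the one at B3LYP/def2-SVP; eight times out of ten the two lie within 1.4 kcal/mol; the ranking is kept in 32 of 35 ranked pairs; one reaction energy alone shifts by 9.6 kcal/mol in the median, at least double the 0.6 kcal/mol of a difference; the counts compare one setting with the other and give no verdict on either level.

Carried over unchanged, this pair's difference would be off by 0.8 kcal/mol, within the 1.4 kcal/mol allowed; at B3LYP/def2-SVP no lower member can be named, while at B3LYP-D3(BJ)/def2-SVP the 4-cyanophenyl member lies lower.

How often such an estimate holds was counted on some computed cases of the class; for further cases it may hold less often.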